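On seeing the structures, the forecaster thought of a four-centre exchange of carbon-carbon bonds. The reactant is `C=[CH:6][CH2:5][CH:7](O)[C:3](N)=O`; the products are `O[CH:7]=[CH2:5]` and `C=[CH:6][C:3](N)=O`. Read off these drawings, the changes are plain. C7-C3 breaks, and with it the amide carbon leaves the carbon that bears the hydroxyl group. C5-C6 breaks, which detaches the vinyl carbon from the methylene group. C3-C6 forms, so that the vinyl group and the amide group sit on one another in the second product. C7-C5 rises to a double bond and gives the enol. The four reacting atoms, C3, C7, C5 and C6, form a ring of four atoms at the transition state.

The forecaster reasoned that an exchange of four electrons over four centres should be electronically unfavourable, and it expected a very high barrier for that reason. It thought that the two migrating carbons, both unsaturated, could use their pi systems to bridge, and that this would help somewhat. The forecaster argued that the hydroxyl group on C7 would stabilise cationic or radical character developing there. Even with these two aids, it expected the barrier to stay in the range that it assumed for exchanges of this type.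

For the geometry, the forecaster pictured the vinyl group as largely detached from C5 while the amide carbon approached it. C5-C6 should then be strongly stretched, and the new C3-C6 contact was expected to be long still. The forecaster judged that elongated breaking bonds and a costly reaction would place the transition state late.

The energies are electronic energies at B3LYP-D3/TZVP in the gas phase, each side as the set optimised it, each molecule on its own: the energies and the saddle point come from the RGD1 data set, which assigned the saddle point to this reaction with a trained classifier and reports no path followed from it at a DFT level. Ours are the bond orders (Wiberg, IAO basis) and the IAO charges, at B3LYP-D3(BJ)/def2-SVP on the set's geometries.

The geometry of the saddle point comes before the energies. For the new bond between the amide carbon and the vinyl carbon, the optimised structure has C3-C6 measuring 1.62 Å at the transition state. On that distance, the forecast of 2.00 Å for C3-C6 came out 0.38 Å too long. The bond between the vinyl carbon and the methylene group is the next to ask about, and the same structure shows C5-C6 measuring 1.99 Å. The forecast of 2.30 Å for C5-C6 came out 0.31 Å too long. The third bond of the ring, for which no length was put forward, can be set beside it: C7-C3 at the transition state, 1.67 Å, is shorter than C5-C6, 1.99 Å.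

Bond orders say how much of each change is present in this one picture. In the calculation, C3-C6 has made 79% of its change in bond order at the transition state, and C5-C6 has made 60% of its change in bond order. For the bond to the hydroxyl-bearing carbon, C7-C3 has made 22% of its change in bond order. The bond that becomes the enol double bond has a C7-C5 bond order of 1.10. The unevenness among these shares is expressed by a synchronicity of 0.71 at the transition state. As a single figure, on average the three forming and breaking bonds stand at 54% of their change in bond order at the transition state. Regarding where the saddle point stands between the two sides, the blind forecast that the transition state would be late does not hold: the transition state is central.

The energies remain. For the two products against the reactant, the data set has a reaction energy of 23.7 kcal/mol. The back reaction, in which the enol and the unsaturated amide recombine through the same four-membered arrangement, faces a reverse barrier of 75.3 kcal/mol above the separate products. In the forward direction the calculation gives a barrier of 99.0 kcal/mol above the reactant. For this height, the blind forecast of 100.0 kcal/mol for the barrier came out 1.0 kcal/mol too high, which counts as a hit.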